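Both sides of the step share the aromatic ring with its neighbouring hydroxyl groups, the ester chain with its own alkene, and the bridged bicyclic group on the ester oxygen, with its methyl groups. The step: `[Pd:4]<-1([c:2]2cc(cc(c2O)O)/C=C/C(=O)O[C@H]2C[C@H]3C(C)([C@]2(C)CC3)C)([Br:6])(<-[CH2:3]=[CH2:1]1)<-[P:5](C(C)(C)C)(C(C)(C)C)C>>[Pd:4]<-12(<-[P:5](C)(C(C)(C)C)C(C)(C)C)(<-[c:2]3([CH2:3][CH2:1]2)[cH]1c(/C=C/C(O[C@@H]1[C@]2(C)C(C)(C)[C@H](C1)CC2)=O)cc(O)c3O)[Br:6]`. The step is the shift of an aryl carbon from palladium to a bound alkene. The bound alkene is ethene, C1-C3, and C2 is the ring carbon bonded to Pd4 at the start, next to a ring carbon that bears a hydroxyl group. At the start Pd4 carries di-tert-butylmethylphosphine and bromide. The alkene in the ester chain stays off the metal. Behind the energies and coordinates stands OrbMol v2 (a neural network potential). In the drawing C2-C3 forms while Pd4-C3 breaks, Pd4-C2 loosens and C1-C3 drops from a double to a single bond. At the end C3 sits between C2 and C1, and C1 is bonded to Pd4.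

The drawing leaves some things open. How does the ethene lie at the start? At the start the alkene already lies in the plane of the other ligands, and the cost of turning it from an upright form is not counted. Which atoms lie opposite each other on the metal? On Pd4, C2 lies opposite Br6 at the start and C1 opposite P5 at the end; rearranged forms were not examined. What holds the moved ring at the end? At the end the ring that moved is held side-on by Pd4, through C2 and a neighbouring carbon, drawn as two arrows.

Now the geometry, starting with the new link. C2-C3 comes to 1.96 Å at the saddle, against 2.67 Å in the first minimum and 1.52 Å in the second minimum. Then the carbons on the metal. Pd4-C2 is 2.02 Å in the first minimum and 2.12 Å at the saddle. Pd4-C3 is 2.41 Å in the first minimum, 2.38 Å in the transition state and 2.70 Å in the second minimum. Pd4-C1 is 2.09 Å in the transition state and 2.03 Å in the second minimum. The ethene link itself comes next. C1-C3 is 1.35 Å in the first minimum, 1.42 Å at the saddle point and 1.52 Å in the second minimum. Last, the spectators on the metal. At the saddle point Pd4-P5 is 2.39 Å; it is 2.32 Å in the first minimum and 2.46 Å in the second minimum. Pd4-Br6 stands at 2.48 Å in the transition structure, against 2.54 Å in the first minimum and 2.45 Å in the second minimum.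

OrbMol v2 aims to copy ωB97M-V/def2-TZVPD; a small network taught at this level on similar steps corrected its electronic energies. On to the energy profile. The measure is gas-phase electronic energy, from the starting form. The path runs through a saddle point 13.6 kcal/mol above the start. The path began from a single starting conformer. Counted from the start, the final form is 8.0 kcal/mol lower.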